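`C1CC([N+:2]([BH3-:8])=[CH2:7])C1`

H8-C7 has to form and B8-H8 has to break in this reaction: `C1CC([N+:2]([BH3-:8])=[CH2:7])C1>>C1CC([N:2]([BH2:8])[CH3:7])C1`. The step drawn here, read from left to right, is a hydride shift from boron to carbon in the Lewis adduct of a borane and an imine. The step starts from the Lewis adduct of the borane and the imine, and the B-N bond stays; the saddle point and the path are computed here for that adduct alone, in the gas phase. Reading the left side as drawn, N2 carries three groups: a cyclobutyl group, a boron group at B8, and a methylene end at C7, which is joined to N2 by a double bond. N2 bears a formal positive charge, and B8 bears a formal negative charge. B8 holds three hydrogens, H8 among them, and C7 holds two. The cyclobutyl group is a four-membered carbon ring, attached to N2 through one ring carbon. C7-N2 drops to a single bond in the same step. The product is neutral at both atoms: C7 is now a methyl carbon holding the former H8, and B8 holds two hydrogens. The class here is one where one molecule passes through the saddle point; the barriers stand above the reactant at its lowest located minimum, and B3LYP-D3(BJ)/def2-SVP, gas phase, supplied energies, geometries and harmonic frequencies. A barrier with zero-point energy is the electronic barrier plus the change in the energy that vibrations retain at absolute zero. A barrier of 28.7 kcal/mol with zero-point energy stands beside this step's electronic barrier of 30.2 kcal/mol: the correction is -1.5 kcal/mol. 108 steps counted for the class: a median correction of -1.4 kcal/mol, four in five between -1.7 kcal/mol and -0.9 kcal/mol; this step's correction lies inside that range. Taking 1.4 kcal/mol off the electronic barrier of each of these steps gave the one with zero-point energy to within 0.5 kcal/mol in at least four cases in five: the margin to keep. Tried on this step: 30.2 kcal/mol with 1.4 kcal/mol taken off comes to 28.8 kcal/mol; the calculation gives 28.7 kcal/mol: 0.1 kcal/mol off, inside the margin.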